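Which bonds change between the labelled atoms of this step? The reactant `COC[C:3]#[N+:5][CH-:8]/[C:6](C)=[N:4]/C` carries a methoxymethyl group on C3, a methyl group on C6, a methyl group on N4 and one hydrogen on C8; the product is `COC[c:3]1[n:4](C)[c:6](C)[cH:8][n:5]1`. As drawn, from left to right, this step is a ring closure of a C-imidoyl nitrile ylide to an imidazole.

Read along the reactant, the labelled atoms run C3, N5, C8, C6, N4 in an open chain. C3 stands at one end, joined by a triple bond to N5, and its other neighbour is the methylene carbon of the methoxymethyl group. N5 has two neighbours, C3 and C8, and bears the formal positive charge. C8 bears the formal negative charge and links N5 to C6. C6 holds its methyl group and a double bond to N4. N4, at the other end of the chain, has its methyl group as its further neighbour. The molecule as a whole is neutral.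

One bond forms: C3-N4, between the two ends of the chain, so the chain closes. No bond breaks. The remaining changes are changes of order between atoms already joined. C8-C6, a single bond as drawn, rises to a double bond. C6-N4, a double bond as drawn, drops to a single bond. C3-N5, a triple bond as drawn, drops to a double bond. The product as drawn holds a new five-membered ring. C3 now bears N4 as a third neighbour, N4 has three carbon neighbours, and N5 and C8 bear no formal charge. The groups on C3, C6 and N4 stay on those atoms, and C8 keeps its hydrogen.

On geometries from B3LYP-D3(BJ)/def2-SVP throughout: electronic energies in the gas phase, with barriers from the reactant at its lowest located minimum. 2.4 kcal/mol at B3LYP-D3(BJ)/def2-SVP, 1.5 kcal/mol at ωB97M-V/def2-TZVP: this step's barrier moves by -0.9 kcal/mol between the two. Over 42 steps of the class, computed alike, that change has a median of -0.5 kcal/mol; its middle eight tenths run from -0.9 kcal/mol to +1.0 kcal/mol: this step lies at the lower edge of that span. The class's median move, -0.5 kcal/mol, is small: what counts on a next step of this class computed alike is the allowance: the barrier at B3LYP-D3(BJ)/def2-SVP with the median added came within 1.5 kcal/mol of the barrier at ωB97M-V/def2-TZVP in eight of ten or more of these steps. On this step itself 2.4 kcal/mol with the median added gives 1.9 kcal/mol, 0.4 kcal/mol from the 1.5 kcal/mol at ωB97M-V/def2-TZVP: within that allowance; without the median added the miss is 0.9 kcal/mol; this step is itself among the 42 steps counted.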